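The groups around the reacting atoms can be read straight off the drawing: `C[C:8]#[N+:3][CH2-:7].C[C:1]#[C:9]c1ccc(F)cc1>>C[C:8]1=[N:3][CH2:7][C:9](c2ccc(F)cc2)=[C:1]1C`. As drawn, from left to right, this step is a 1,3-dipolar cycloaddition of a nitrile ylide to an alkyne. In the ylide, C8 carries a methyl group and a triple bond to N3, and N3 bears the formal plus charge. N3 is also bonded to C7, a methylene carbon with the formal minus charge. In the alkyne, C1 carries a methyl group, and C9 carries a phenyl ring with fluorine para to the alkyne. Two bonds form, C8-C1 and C7-C9. The methyl-bearing carbon of the ylide joins the methyl-bearing carbon of the alkyne, and the methylene carbon joins the aryl-bearing carbon. C1-C9 is a triple bond in the alkyne and a double bond in the product. New in the product is a neutral five-membered ring with one nitrogen in it. The carbon-nitrogen triple bond of the ylide is a double bond in that ring. One level throughout, B3LYP-D3(BJ)/def2-SVP, gas phase, geometries and harmonic frequencies included; in this class two molecules meet at the saddle point; each barrier is taken from the separated molecules. At absolute zero the vibrations still hold energy, the zero-point energy; its change up to the saddle point corrects the electronic barrier. +0.7 kcal/mol: that is the correction of this step, whose barrier is 7.0 kcal/mol in electronic energy and 7.7 kcal/mol with zero-point energy. Four in five of 167 counted steps of the class show a correction from +0.5 kcal/mol to +1.2 kcal/mol, median +0.9 kcal/mol; this step's correction lies inside that range. With only the electronic barrier of a further step in hand: add 0.9 kcal/mol, keep 0.4 kcal/mol as margin; at least four of five counted steps lay inside. The rule's answer for this step is 7.9 kcal/mol, the calculated barrier 7.7 kcal/mol; they part by 0.2 kcal/mol: inside the margin.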